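`C/[CH:9]=[N+:4](/C)[O-:8].C[C:5]#[C:2]C=O`

Two bonds have to be made here, C9-C2 and O8-C5, in `C/[CH:9]=[N+:4](/C)[O-:8].C[C:5]#[C:2]C=O>>C[C@H:9]1[N:4](C)[O:8][C:5](C)=[C:2]1C=O`. No atom leaves: everything in the two starting molecules ends up in the one product. On the left, C9 is double-bonded to N4, N4 carries the plus charge and O8 carries the minus charge. In the other partner, C2 and C5 share the triple bond, with a formyl group on C2 and a methyl group on C5. Going across the arrow, C9-N4 drops to a single bond, and the triple bond C2-C5 is drawn as a double bond in the product. The formal charges on N4 and O8 are gone, and C9, N4, O8, C5 and C2 now make up a ring of five atoms.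

The step drawn here, read from left to right, is a 1,3-dipolar cycloaddition of a nitrone to an alkyne.

What I want from the calculation is plain. How high is the climb from the two separated molecules to the saddle point? Does that figure move when the same structures are scored another way? And where does the step end?

For the numbers, unless something else is named, an energy here is an electronic energy at ωB97M-V/def2-TZVP on geometries from B3LYP-D3(BJ)/def2-SVP in the gas phase and a barrier is counted from the separated molecules. The calculation finds a 7.2 kcal/mol barrier in electronic energy above the separated molecules at ωB97M-V/def2-TZVP//B3LYP-D3(BJ)/def2-SVP in the gas phase for this step.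

Now keep the structures and change only the way their energies are worked out. Level after level on the same structures (the saddle point and the minima on both sides, from B3LYP-D3(BJ)/def2-SVP), the barrier in electronic energy above the separated molecules in the gas phase reads 2.4 kcal/mol at B3LYP-D3(BJ)/def2-SVP, 8.1 kcal/mol at M06-2X/def2-TZVP, 5.2 kcal/mol at PBE0-D3(BJ)/def2-TZVP, 8.7 kcal/mol at ωB97X-D/6-311+G(d,p) and 7.2 kcal/mol at ωB97M-V/def2-TZVP.

Next, take each of these against the level that produced the geometries, one comparison at a time. For the first pairing, in electronic energy in the gas phase, the change from B3LYP-D3(BJ)/def2-SVP to M06-2X/def2-TZVP//B3LYP-D3(BJ)/def2-SVP raises the barrier, counted from the separated molecules, by 5.7 kcal/mol. For the second, in electronic energy in the gas phase, the change from B3LYP-D3(BJ)/def2-SVP to PBE0-D3(BJ)/def2-TZVP//B3LYP-D3(BJ)/def2-SVP raises the barrier, counted from the separated molecules, by 2.8 kcal/mol. For the third, in electronic energy in the gas phase, the change from B3LYP-D3(BJ)/def2-SVP to ωB97X-D/6-311+G(d,p)//B3LYP-D3(BJ)/def2-SVP raises the barrier, counted from the separated molecules, by 6.3 kcal/mol.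

That leaves the end of the path, with the ring closed. The step ends with a reaction energy that comes to -47.3 kcal/mol in electronic energy between the minima at the two ends of the path at B3LYP-D3(BJ)/def2-SVP in the gas phase. It also ends with a reaction energy that comes to -50.4 kcal/mol in electronic energy between the minima at the two ends of the path at ωB97M-V/def2-TZVP//B3LYP-D3(BJ)/def2-SVP in the gas phase.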